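The forecaster thought of a ring at first sight of the structures. The step as drawn is `COC[C@H:1](C)[CH2:7][O:5][C:6](SC)=[S:3]>>COC[C:1](C)=[CH2:7].CS[C:6](=[O:5])[SH:3]`. As drawn, from left to right, this step is a Chugaev elimination.

Reading the left side atom by atom, C1 carries H1, a methyl group, a methoxymethyl group and C7. C7 is a methylene carbon bonded to O5, O5 is bonded to C6, and C6 carries the thiocarbonyl sulfur S3 and a methylsulfanyl group. That makes C1 a tertiary carbon and C7 a primary one. On the right stand an alkene, with C1 and C7 as its two doubly bonded carbons, and a small molecule in which the former H1 sits on S3 and O5 is double-bonded to C6. The drawn change is plain: H1-S3 forms, while H1-C1 and C7-O5 break. C1-C7 rises to a double bond, O5-C6 rises to a double bond, and C6-S3 drops to a single bond.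

The forecaster pictured a cyclic arrangement of six atoms and judged it favourable. It reasoned that this arrangement would be fairly insensitive to substitution. The forecaster expected only a small positive character on the primary carbon C7. It thought the tertiary carbon C1 would support partial carbanionic or radical-like character poorly, but it was mistaken about radical character, which a tertiary carbon supports well. The forecaster concluded that the ring should still carry the step, and it put a single figure on the barrier. For the geometry, the forecaster expected C7-O5 to be stretched a good way. It pictured H1 roughly midway between C1 and S3, which gave it a figure for H1-C1. The forecaster argued that the alkene would be unfinished at that point despite the stretched bond and the moving hydrogen. It concluded that the transition state should be central.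

Now the climb. For the energies, barriers are counted from the reactant at its lowest located minimum; unless something else is named they are given in electronic energy, in the gas phase, at PBE0-D3(BJ)/def2-SVP//B3LYP-D3(BJ)/def2-SVP. For this step the calculation arrives at a barrier in electronic energy above the reactant at its lowest located minimum at PBE0-D3(BJ)/def2-SVP//B3LYP-D3(BJ)/def2-SVP in the gas phase that comes to 42.5 kcal/mol. The blind forecast of 33.0 kcal/mol for the barrier in electronic energy above the reactant at its lowest located minimum at PBE0-D3(BJ)/def2-SVP//B3LYP-D3(BJ)/def2-SVP in the gas phase was 9.5 kcal/mol too low.

The step as a whole carries an 18.1 kcal/mol reaction energy in electronic energy between the separate, relaxed molecules of the two sides at PBE0-D3(BJ)/def2-SVP//B3LYP-D3(BJ)/def2-SVP in the gas phase. The path has a single stage, and the saddle point on it has a single imaginary frequency of 404i cm-1.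

Next comes the hydrogen on its way off carbon. The path starts from an H1-C1 distance of 1.10 Å at the reactant end of the path, and the optimised saddle point has an H1-C1 distance of 1.22 Å at the transition state. The forecast of 1.40 Å for H1-C1 was 0.18 Å too long.

On the sulfur side the picture is an H1-S3 distance of 1.82 Å, with an H1-S3 distance of 1.35 Å at the product end of the path.

Across the ring lies the carbon-oxygen bond, which starts from a C7-O5 distance of 1.44 Å at the reactant end of the path and reaches a C7-O5 distance of 2.03 Å at the transition state. The forecast of 2.00 Å for C7-O5 was 0.03 Å too short, which counts as a hit.

Lengths alone give only part of the look of this ring. For the rest, bond orders are Wiberg bond orders in the IAO basis and charges are IAO charges, at B3LYP-D3(BJ)/def2-SVP. The three bonds that form or break show a bond order of 0.30 for H1-S3 at the transition state, a bond order of 0.58 for H1-C1 and a bond order of 0.35 for C7-O5. Around the remaining ring bonds the calculation has a bond order of 1.29 for C1-C7, a bond order of 1.50 for O5-C6 and a bond order of 1.31 for C6-S3. The oxygen O5 carries -0.30 e on O5 at the reactant end of the path and -0.42 e on O5 at the transition state.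

Put as progress, H1-S3 stands at 31% of its change in bond order, H1-C1 stands at 37% of its change in bond order, and C7-O5 stands at 61% of its change in bond order. On average the three forming and breaking bonds stand at 43% of their change in bond order. The ring as a whole has a synchronicity of 0.79 at the transition state. The blind forecast that the transition state would be central holds: the saddle point is central.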